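Which way round does the azide add to this ring alkene, and can the calculation tell the two orientations apart?

Let us begin with what is drawn. The azide is `C[N:5]=[N+:1]=[N-:6]`: the methyl group sits on N5, N1 stands in the middle of the chain, and N6 is the unsubstituted end. Its partner is `CC(=O)OC[C:8]1=[CH:3]CCC1`, a five-membered carbon ring with a double bond between C8 and C3. C8 carries the acetoxymethyl group and a ring methylene, while C3 carries a hydrogen and a ring methylene. The two ends of the double bond differ, and so do the two ends of the azide. That leaves two pairings.

One pairing is `C[N:5]=[N+:1]=[N-:6].CC(=O)OC[C:8]1=[CH:3]CCC1>>CC(=O)OC[C@@:8]12CCC[C@@H:3]1[N:6]=[N:1][N:5]2C`. Here N5 bonds to C8 and N6 bonds to C3, and the product is `CC(=O)OC[C@@]12CCC[C@@H]1N=NN2C`, with the methyl-bearing nitrogen on the carbon that holds the acetoxymethyl group. The other pairing is `C[N:5]=[N+:1]=[N-:6].CC(=O)OC[C:8]1=[CH:3]CCC1>>CC(=O)OC[C@:8]12CCC[C@H:3]1[N:5](C)[N:1]=[N:6]2`. Here N5 bonds to C3 and N6 bonds to C8, and the product is `CC(=O)OC[C@:8]12CCC[C@H:3]1[N:5](C)[N:1]=[N:6]2`. In each path two bonds form. C8-C3 drops to a single bond, and N5-N1 drops to a single bond. The transition state of each path has a ring of five reacting atoms.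

Three questions are open. How high is each barrier? How evenly do the two new bonds form? What charge do the two alkene carbons carry at each transition state?

Take the heights to begin with. On energies, unless something else is named, barriers are counted from the separated molecules and given in electronic energy, in the gas phase, at ωB97M-V/def2-TZVP//B3LYP-D3(BJ)/def2-SVP. Setting the two paths side by side, the calculation finds that the barrier in electronic energy above the separated molecules at ωB97M-V/def2-TZVP//B3LYP-D3(BJ)/def2-SVP in the gas phase on the acetoxymethyl-bearing carbon at substituted nitrogen path, 17.1 kcal/mol, and that on the acetoxymethyl-bearing carbon at terminal nitrogen path, 16.8 kcal/mol, are about the same. Put as a gap, the barrier in electronic energy above the separated molecules at ωB97M-V/def2-TZVP//B3LYP-D3(BJ)/def2-SVP in the gas phase of the acetoxymethyl-bearing carbon at terminal nitrogen path and that of the acetoxymethyl-bearing carbon at substituted nitrogen path lie 0.3 kcal/mol apart, which counts as about the same. The acetoxymethyl-bearing carbon at terminal nitrogen path and the acetoxymethyl-bearing carbon at substituted nitrogen path lie too close to name a winner.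

And the reaction as a whole? For the two products, the reaction energy in electronic energy between the separate, relaxed molecules of the two sides at ωB97M-V/def2-TZVP//B3LYP-D3(BJ)/def2-SVP in the gas phase on the acetoxymethyl-bearing carbon at substituted nitrogen path, -35.0 kcal/mol, and that on the acetoxymethyl-bearing carbon at terminal nitrogen path, -35.8 kcal/mol, are about the same.

Now look at the transition states themselves. To compare them, note that by bond order is meant the Wiberg bond order in the IAO basis, by charge the IAO charge, at B3LYP-D3(BJ)/def2-SVP. In the calculation, the transition state is early in both paths, and the two paths are about the same in the mean share of their change in bond order that the two forming bonds have made, the charge on N5 and the charge on N6, all at the transition state.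

What differs is how evenly the new bonds form. On that question, the synchronicity at the transition state of the acetoxymethyl-bearing carbon at substituted nitrogen path, 0.90, is smaller than that at the transition state of the acetoxymethyl-bearing carbon at terminal nitrogen path, 0.99. Read bond by bond, N6-C8 and N5-C3 are about equally far along at the transition state of the acetoxymethyl-bearing carbon at terminal nitrogen path.

Then come the carbons of the alkene. The optimised structure of one path carries a charge of 0.03 e on C8 at the transition state of the acetoxymethyl-bearing carbon at substituted nitrogen path and a charge of -0.14 e on C3. Beside these stand a charge of -0.02 e on C8 at the transition state of the acetoxymethyl-bearing carbon at terminal nitrogen path and a charge of -0.09 e on C3.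

Finally, here are the barriers from the method that produced the geometries: the barrier in electronic energy above the separated molecules at B3LYP-D3(BJ)/def2-SVP in the gas phase on the acetoxymethyl-bearing carbon at substituted nitrogen path, 10.9 kcal/mol, and that on the acetoxymethyl-bearing carbon at terminal nitrogen path, 10.3 kcal/mol, are about the same.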